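`CC1(C)C[CH:9](C)[C:7]1(N)[OH:14]>>CC(C)(C[CH2:9]C)[C:7](N)=[O:14]` is the first reaction. C7 is a ring carbon of a cyclobutane, and it carries two substituents besides its two ring bonds: an amino group and a hydroxyl group. O14 is the oxygen of that hydroxyl group, and H14 is the hydrogen attached to it. C9 is the ring carbon next to C7 on one side, a methine carbon that bears a methyl group and a single hydrogen. The other ring neighbour of C7 is a quaternary carbon with two methyl groups of its own. A methylene group joins that quaternary carbon to C9 and completes the ring of four carbons. An amino group and a hydroxyl group on one carbon make C7 the centre of a hemiaminal, and the remaining atoms are saturated carbons and their hydrogens.

Four bonds change between the two ends of the drawing. C9-C7 breaks, and the cyclobutane opens to a chain. O14-H14 breaks as well, which takes the hydroxyl hydrogen off its oxygen. C9-H14 forms, which puts that same hydrogen on the carbon that has just lost its ring bond. C7-O14 rises to a double bond, and the hydroxyl group has become a carbonyl group. C7 keeps its amino group and its bond to the quaternary carbon, and it is now the carbonyl carbon of a primary amide. C9 has turned from a methine into a methylene carbon: it holds the former H14, its original hydrogen, its methyl group and the former ring methylene. The amide carbon is attached to a quaternary carbon that bears two methyl groups and a propyl chain, and the ring is gone. Reactant and product are isomers: one molecule goes in, one comes out, and every atom of the reactant is still there. At the transition state the reacting atoms C9, C7, O14 and H14 form a ring of four atoms.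

`O[c:10]1[n:8][c:4]([NH2:13])[nH:2][cH:11]1>>[H]/[N:2]=[CH:11]/[C-:10](O)[N+:8]#[C:4][NH2:13]` is the second reaction. Its reactant is an imidazole, a ring of five atoms that runs C10, N8, C4, N2, C11 and back to C10. C10 is a ring carbon that bears a hydroxyl group, and C11 is the ring carbon next to it, bearing one hydrogen. N8 is the ring nitrogen without hydrogen, bonded to C10 and C4, while N2 is the ring nitrogen that carries a hydrogen, bonded to C4 and C11. C4 sits between the two ring nitrogens and bears an amino group, whose nitrogen is N13. C4 has three nitrogen neighbours: N8, N2 and N13.

C4-N2 breaks, and the ring opens to a chain. No new bond forms in the second reaction, and no further bond breaks. C11-N2 rises to a double bond, which gives an imine at one end of the chain with its hydrogen still on N2. C10-C11 drops to a single bond. C10 keeps its hydroxyl group and is drawn with a formal negative charge. N8 is drawn with a formal positive charge and a triple bond. C4 is now joined to N8 and N13 and to nothing else. Read from one end, the chain runs N2, C11, C10, N8, C4, N13. The uncharged ring has thus become an open chain with two formal charges of opposite sign on neighbouring atoms, and the two charges cancel, which leaves the molecule neutral overall. Every hydrogen stays on the atom that carried it in the reactant.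

Each reactant holds one ring and each product is an open chain. In each, one end of the ring bond that breaks is a carbon with an amino group on it. In each, a double bond to a heteroatom stands in the product: to oxygen in the first reaction, to nitrogen in the second. The drawings part in several other places. The first ring is a saturated carbocycle of four atoms, the second an unsaturated ring of five atoms with two nitrogens in it. The first product is a neutral amide with no formal charges, the second carries two formal charges. The first reaction moves a hydrogen from oxygen to carbon, and in the second every hydrogen stays put.

Set against each other, one or more of the bonds that form or break in the first reaction end at a hydrogen atom, in the second reaction none does; both start from one molecule and end as one; the two are paired because their electronic barriers lie within 5.0 kcal/mol, their heavy atoms within three, they share no molecule and are not of one class. The level is ωB97M-V/def2-TZVP on geometries from B3LYP-D3(BJ)/def2-SVP in the gas phase throughout; each barrier is counted from the minimum at the reactant end of the path. A frequency calculation at B3LYP-D3(BJ)/def2-SVP gives the zero-point and thermal terms; the temperature is 298.15 K.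

From electronic energy to free energy, the first reaction's barrier in kcal/mol reads 56.8 (electronic energy), 53.2 (zero-point energy added), 53.0 (enthalpy), 53.1 (free energy, harmonic, 1 atm), 53.2 (free energy, low modes after Grimme, 1 M). The barrier of the second reaction, kind by kind, in kcal/mol: 56.0 (electronic energy), 53.9 (with zero-point energy), 53.9 (enthalpy), 53.9 (free energy, harmonic, 1 atm), 53.9 (free energy, low modes after Grimme, 1 M). Moving the standard state from 1 atm to 1 M leaves both free-energy barriers as they are: in each reaction one species goes in and one saddle point comes out. The low modes' treatment after Grimme moves the first reaction's barrier by +0.1 and the second's by 0.0 kcal/mol in the last step, apart from the standard state.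

In electronic energy and in free energy (low modes after Grimme, 1 M) alike the two barriers lie within 1.0 kcal/mol of each other. Step by step, the first reaction's barrier less the second's changes by -1.5 with zero-point energy, by -0.2 on the way to enthalpy, by +0.1 on the way to free energy and by +0.1 kcal/mol in the last step: together -1.5 kcal/mol, from +0.8 kcal/mol in electronic energy to -0.7 kcal/mol in free energy (low modes after Grimme, 1 M); a plus raises the first reaction's barrier against the second's. Of the four steps zero-point energy moves the gap most; among pairs of this kind (a hydrogen at the changing bonds in one reaction alone; both from one molecule to one) drawn as this one is, computed alike, in which one step leads at all, it is that step in 74 of every 100. With zero-point energy the first reaction's barrier changes by -3.6 and the second reaction's by -2.1 kcal/mol: the lower step, by 1.5 kcal/mol, is the first reaction's.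

The bond O14-H14 sits in the hydroxyl group on C7, a carbon of the cyclobutane ring as drawn. Above 2,500 cm-1 the first reaction has fifteen modes in the reactant and fourteen at the saddle point, the second five and five; in both the first count equals the number of bonds to hydrogen atoms; O14-H14, the one bond to hydrogen that breaks in the first reaction, stands beside one such mode that is missing at its saddle point; the second reaction has no bond to hydrogen that breaks and keeps every such mode. Divided between the stretches of the bonds to hydrogen and everything else, the first reaction's zero-point step has -5.9 from the modes above 2,500 cm-1 and +2.3 kcal/mol from all other modes together, the second's -0.6 and -1.5 kcal/mol: the part of the modes above 2,500 cm-1 is the lower in the first reaction, by 5.3 kcal/mol. For the pair at hand, one reaction with a hydrogen changing partners and one with every hydrogen in place, the zero-point step is the lower where a hydrogen is among the atoms whose bonds form or break, as in 79 of 100 pairs of this kind; here every pair of the kind is counted, whichever step leads, and only the two zero-point steps are compared. The modes above 2,500 cm-1 are the stretches of the bonds to hydrogen; in the first reaction the hydrogen whose bond breaks has no such stretch at the saddle point, and that stretch's zero-point energy comes off the barrier; the modes above 2,500 cm-1 put 5.3 kcal/mol between the two zero-point steps, and all other modes together take back 3.8 kcal/mol of it.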